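Start from the drawing: `O=[C:2]=[C:6](F)F.CC[C:1]#[C:8]C(=O)C(F)(F)F>>CC[C:1]1=[C:8](C(=O)C(F)(F)F)[C:2](=O)[C:6]1(F)F`. On the ketene side, C6 carries two fluorines and is double-bonded to C2, and C2 carries the oxygen. On the alkyne side, C1 bears an ethyl group and C8 bears a carbonyl group that holds a trifluoromethyl group. Two bonds form, C6-C1 and C2-C8. C6-C2 drops to a single bond. C8-C1 is drawn triple on the left and double on the right. The product holds a four-membered ring, with the oxygen on one ring carbon and the two fluorines on its neighbour.

As drawn, from left to right, this step is a [2+2] cycloaddition of a ketene with an alkyne to a cyclobutenone.

Questions for myself. How high is the saddle point between these two ends? What becomes of that height once the energy stops being bare electronic energy? Where does the step lead? There is one saddle point here and several correct numbers for its height, so every number below keeps its label.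

The convention for these notes: what follows is electronic energy at ωB97M-V/def2-TZVP on geometries from B3LYP-D3(BJ)/def2-SVP in the gas phase, with each barrier counted from the separated molecules, wherever nothing else is named. The starting point is a barrier that comes to 8.5 kcal/mol above the separated molecules, in electronic energy at ωB97M-V/def2-TZVP//B3LYP-D3(BJ)/def2-SVP in the gas phase.

Now I walk through the kinds of energy one at a time. Zero-point energy comes first, and the saddle point then has a barrier that comes to 8.7 kcal/mol above the separated molecules, in electronic energy with zero-point energy at ωB97M-V/def2-TZVP//B3LYP-D3(BJ)/def2-SVP in the gas phase. The matching shift is worth writing down too: at B3LYP-D3(BJ)/def2-SVP in the gas phase, electronic energy with zero-point energy in place of electronic energy moves the barrier, counted from the separated molecules, by 0.2 kcal/mol: the two values count as about the same.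

Enthalpy is the next kind, with a barrier that comes to 8.5 kcal/mol above the separated molecules, in enthalpy at ωB97M-V/def2-TZVP//B3LYP-D3(BJ)/def2-SVP in the gas phase. Its shift goes in the notes as well: at B3LYP-D3(BJ)/def2-SVP in the gas phase, enthalpy in place of electronic energy moves the barrier, counted from the separated molecules, by 0.0 kcal/mol: the two values count as about the same.

Free energy comes after that, and its harmonic form gives a barrier that comes to 20.2 kcal/mol above the separated molecules, in free energy (harmonic, 1 atm) at ωB97M-V/def2-TZVP//B3LYP-D3(BJ)/def2-SVP in the gas phase. As a shift, at B3LYP-D3(BJ)/def2-SVP in the gas phase, free energy (harmonic, 1 atm) in place of electronic energy raises the barrier, counted from the separated molecules, by 11.7 kcal/mol.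

Then the treatment of low modes. For later reference, the method of Grimme places each vibration's entropy between that of a harmonic oscillator and that of a free rotor, the softer the vibration the closer to the rotor, while zero-point energy and enthalpy stay harmonic. With this treatment the saddle point has a barrier that comes to 21.7 kcal/mol above the separated molecules, in free energy (low modes after Grimme, 1 atm) at ωB97M-V/def2-TZVP//B3LYP-D3(BJ)/def2-SVP in the gas phase. As a shift, at B3LYP-D3(BJ)/def2-SVP in the gas phase, free energy (low modes after Grimme, 1 atm) in place of electronic energy raises the barrier, counted from the separated molecules, by 13.2 kcal/mol.

The standard state is the final switch, and I take both treatments through it. The harmonic version gives a barrier that comes to 18.3 kcal/mol above the separated molecules, in free energy (harmonic, 1 M) at ωB97M-V/def2-TZVP//B3LYP-D3(BJ)/def2-SVP in the gas phase. The Grimme version gives a barrier that comes to 19.8 kcal/mol above the separated molecules, in free energy (low modes after Grimme, 1 M) at ωB97M-V/def2-TZVP//B3LYP-D3(BJ)/def2-SVP in the gas phase.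

Now the far end of the step, the cyclobutenone.

The step has a reaction energy that comes to -66.4 kcal/mol between the minima at the two ends of the path, in electronic energy at ωB97M-V/def2-TZVP//B3LYP-D3(BJ)/def2-SVP in the gas phase.

The geometry method gives a reaction energy that comes to -64.5 kcal/mol between the minima at the two ends of the path, in electronic energy at B3LYP-D3(BJ)/def2-SVP in the gas phase.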